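Which groups sit on or next to the reacting atoms of `N#Cc1ccc([N:8]=[N+:6]=[N-:3])cc1.COC[CH:7]=[CH2:2]>>COC[C@@H:7]1[N:3]=[N:6][N:8](c2ccc(C#N)cc2)[CH2:2]1`?

The left side holds two molecules. In `N#Cc1ccc([N:8]=[N+:6]=[N-:3])cc1`, a chain of three nitrogens runs N8, N6, N3. N8 is bonded to a benzene ring that carries a cyano group para to it. N6 bears the formal positive charge and N3 the formal negative charge. In `[CH2:2]=[CH:7]COC`, the double bond joins C7 and C2. C7 carries one hydrogen and a methoxymethyl group, whose methylene stands next to C7 and whose oxygen bears a methyl group. C2 is a bare methylene end.

The step drawn here, read from left to right, is a 1,3-dipolar cycloaddition of an azide to an alkene.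

What does the right side hold? It holds one molecule, `COC[C@H]1CN(c2ccc(C#N)cc2)N=N1`, with a five-membered ring of three nitrogens and two carbons. It carries no formal charge.

Which bonds are new? Two bonds form. N8-C2 forms, which joins the nitrogen bearing the benzene ring to the methylene end. N3-C7 forms, which joins the nitrogen at the far end of the chain to the carbon bearing the methoxymethyl group.

Which bonds are gone? No pair of bonded atoms comes apart in the drawing. C2-C7 drops to a single bond, and N8-N6 drops to a single bond. The double bond of the ring lies between N3 and N6.

What do the former alkene carbons look like on the right? C2 is a ring methylene. C7 is a stereocentre, drawn with one defined configuration.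

One set of geometries, optimised at B3LYP-D3(BJ)/def2-SVP, serves both levels; the comparison is of electronic energies in the gas phase; a reaction energy is the difference between the separate, relaxed molecules of the two sides.

The reaction energy of this step is -30.7 kcal/mol at M06-2X/def2-TZVP, -33.6 kcal/mol at ωB97M-V/def2-TZVP: the reaction energy shifts by -2.9 kcal/mol.

In this class, with 636 steps counted, the shift has a median of -3.4 kcal/mol, eight of ten from -4.0 kcal/mol to -2.8 kcal/mol; among those counted, this step lies inside that span.

For a further step of this class, the reaction energy at ωB97M-V/def2-TZVP is estimated as the one at M06-2X/def2-TZVP less 3.4 kcal/mol, with a margin of 0.6 kcal/mol (how far that span reaches from its median); the margin tells how well the one level can stand in for the other in this class, not how accurate either is.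

This step by the rule: -30.7 kcal/mol less 3.4 kcal/mol comes to -34.1 kcal/mol, where ωB97M-V/def2-TZVP gives -33.6 kcal/mol; the two values lie 0.5 kcal/mol apart, inside the margin.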